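The two partners can be read from their drawn structures. In `N#C[C:7]#[N+:6][O-:5]` the atoms C7, N6 and O5 form a chain, with a formal positive charge on N6, a formal negative charge on O5 and a cyano group on C7. In `[CH2:2]=[C:1](SC)C(=O)OC` the double bond joins C1 to C2: C1 bears both an ester group and a methylthio group, and C2 is a bare methylene end with two hydrogens. Each end of the chain can meet each end of the double bond, and the structures allow two ring closures.

The path named substituted carbon at oxygen makes C7-C2 and O5-C1: `N#C[C:7]#[N+:6][O-:5].COC(=O)[C:1](SC)=[CH2:2]>>COC(=O)[C@@:1]1(SC)[O:5][N:6]=[C:7](C#N)[CH2:2]1`. It ends in `COC(=O)[C@:1]1(SC)[CH2:2][C:7](C#N)=[N:6][O:5]1`, with the ring oxygen on the carbon that carries the two groups. The path named substituted carbon at carbon makes C7-C1 and O5-C2: `N#C[C:7]#[N+:6][O-:5].COC(=O)[C:1](SC)=[CH2:2]>>COC(=O)[C@@:1]1(SC)[C:7](C#N)=[N:6][O:5][CH2:2]1`. It ends in `COC(=O)[C@:1]1(SC)[CH2:2][O:5][N:6]=[C:7]1C#N`, where the carbon that carries the two groups stands next to the cyano-bearing ring carbon C7. Both products contain a five-membered ring, and in both C1-C2 drops to a single bond and N6-C7 drops from a triple to a double bond.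

The forecaster reasoned that the cyano group would make the chain strongly electron-poor. The forecaster judged C7 to be the electrophilic end and O5 the nucleophilic end. The methylthio group was expected to push electron density and frontier-orbital weight onto the remote carbon C2. The ester group should pull density away from C1 toward its carbonyl. The forecaster reasoned that both effects would pair C7 with C2 and O5 with C1, but was mistaken about the ester, which on its own makes C2, not C1, the electrophilic carbon. It reasoned that the small oxygen would approach the doubly substituted C1 more easily than the cyano-bearing C7 would. The forecaster expected that the path joining O5 to C1 would have the lower barrier. It thought that the electronic and the approach preferences would reinforce each other in the size of the gap.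

Unless something else is named, an energy here is an electronic energy at ωB97M-V/def2-TZVP on geometries from B3LYP-D3(BJ)/def2-SVP in the gas phase, and a barrier is counted from the separated molecules. For the two barriers, the blind forecast that the substituted carbon at oxygen path would have the lower barrier holds: the barrier in electronic energy above the separated molecules at ωB97M-V/def2-TZVP//B3LYP-D3(BJ)/def2-SVP in the gas phase on the substituted carbon at carbon path, 13.6 kcal/mol, is higher than that on the substituted carbon at oxygen path, 8.4 kcal/mol. The blind forecast of 3.5 kcal/mol for the gap by which the substituted carbon at oxygen path would lie below the other, both barriers taken in electronic energy above the separated molecules at ωB97M-V/def2-TZVP//B3LYP-D3(BJ)/def2-SVP in the gas phase, came out 1.7 kcal/mol too small, which counts as a hit. In the calculation, the barrier in electronic energy above the separated molecules at ωB97M-V/def2-TZVP//B3LYP-D3(BJ)/def2-SVP in the gas phase of the substituted carbon at oxygen path lies 5.2 kcal/mol below that of the substituted carbon at carbon path. The substituted carbon at oxygen path is favoured over the substituted carbon at carbon path, of the paths computed. The two rings themselves also differ: the reaction energy in electronic energy between the separate, relaxed molecules of the two sides at ωB97M-V/def2-TZVP//B3LYP-D3(BJ)/def2-SVP in the gas phase on the substituted carbon at oxygen path, -51.5 kcal/mol, is lower than that on the substituted carbon at carbon path, -49.1 kcal/mol.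

In both transition states the ester carbonyl group is s-trans to the reacting C1-C2 double bond, and in each the reacting atoms form a ring of five atoms. How far have the new bonds come at these two structures? The bond orders are of Wiberg's kind, in the IAO basis, at B3LYP-D3(BJ)/def2-SVP. For the ring closure at oxygen, C7-C2 has made 29% of its change in bond order at the transition state of the substituted carbon at oxygen path, and O5-C1 has made 12% of its change in bond order. C7-C2 is further along than O5-C1 at the transition state of the substituted carbon at oxygen path. For the ring closure at carbon, C7-C1 has made 27% of its change in bond order at the transition state of the substituted carbon at carbon path, and O5-C2 has made 30% of its change in bond order. O5-C2 and C7-C1 are about equally far along at the transition state of the substituted carbon at carbon path.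

Set side by side, the two structures can be compared bond pair against bond pair. The mean share of their change in bond order that the two forming bonds have made at the transition state of the substituted carbon at carbon path, 29%, is larger than that at the transition state of the substituted carbon at oxygen path, 20%. A second measure takes the balance between the two new bonds: the synchronicity at the transition state of the substituted carbon at oxygen path, 0.60, is smaller than that at the transition state of the substituted carbon at carbon path, 0.93. As for the position on the path, the transition state is early in both paths. One further pair of barriers completes the comparison: the barrier in electronic energy above the separated molecules at B3LYP-D3(BJ)/def2-SVP in the gas phase on the substituted carbon at carbon path, 9.7 kcal/mol, is higher than that on the substituted carbon at oxygen path, 3.1 kcal/mol.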